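`CS(=O)(=O)[C:9]([CH:8]=[CH2:3])=[CH2:1].N#C/[CH:6]=[CH:5]\C#N`

Start with the bonds that have to be made and broken. C3-C6 forms and C1-C5 forms. Nothing is cut outright, but three double bonds give way. C3-C8 drops to a single bond, C9-C1 drops to a single bond, C6-C5 drops to a single bond. Between them, C8-C9 rises to a double bond.

Who brings what? The diene `[CH2:3]=[CH:8][C:9](=[CH2:1])S(C)(=O)=O` carries a methylsulfonyl group on C9, and its two methylene ends are C1 and C3. The alkene `N#C/[CH:6]=[CH:5]\C#N` holds one cyano group on C6 and one on C5. Written with labels, the step is `CS(=O)(=O)[C:9]([CH:8]=[CH2:3])=[CH2:1].N#C/[CH:6]=[CH:5]\C#N>>CS(=O)(=O)[C:9]1=[CH:8][CH2:3][C@H:6](C#N)[C@H:5](C#N)[CH2:1]1`. The product `CS(=O)(=O)C1=CC[C@H](C#N)[C@H](C#N)C1` is a cyclohexene with the two cyano groups on neighbouring carbons.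

What does the saddle point look like? The reacting atoms form a ring of six there, and the approach is endo.

Now you need an energy, and an energy needs a convention. Here it is: the level is B3LYP-D3(BJ)/def2-SVP in the gas phase and the energies are given in electronic energy, unless something else is named; a barrier is counted from the separated molecules. How high is the climb at the level that found the structures? The optimised structures yield a 9.2 kcal/mol barrier in electronic energy above the separated molecules at B3LYP-D3(BJ)/def2-SVP in the gas phase. And what comes back at the end? The step closes with a reaction energy of -47.7 kcal/mol in electronic energy between the separate, relaxed molecules of the two sides at B3LYP-D3(BJ)/def2-SVP in the gas phase.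

The open question is this: how far does the number differ when other levels are asked about these same structures? Take them name by name.

Begin with the neighbour in name. The single points deliver a 21.0 kcal/mol barrier in electronic energy above the separated molecules at B3LYP/def2-SVP//B3LYP-D3(BJ)/def2-SVP in the gas phase. As for the shift, set against B3LYP-D3(BJ)/def2-SVP, B3LYP/def2-SVP//B3LYP-D3(BJ)/def2-SVP raises the barrier, counted from the separated molecules, by 11.9 kcal/mol, both in electronic energy in the gas phase.

Next you meet a 12.1 kcal/mol barrier in electronic energy above the separated molecules at M06-2X/6-31G(d)//B3LYP-D3(BJ)/def2-SVP in the gas phase. Against the starting value, set against B3LYP-D3(BJ)/def2-SVP, M06-2X/6-31G(d)//B3LYP-D3(BJ)/def2-SVP raises the barrier, counted from the separated molecules, by 3.0 kcal/mol, both in electronic energy in the gas phase.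

What of its relative? You find a 15.1 kcal/mol barrier in electronic energy above the separated molecules at M06-2X/def2-TZVP//B3LYP-D3(BJ)/def2-SVP in the gas phase. In the comparison, set against B3LYP-D3(BJ)/def2-SVP, M06-2X/def2-TZVP//B3LYP-D3(BJ)/def2-SVP raises the barrier, counted from the separated molecules, by 5.9 kcal/mol, both in electronic energy in the gas phase.

One name remains, and it brings a 15.5 kcal/mol barrier in electronic energy above the separated molecules at ωB97M-V/def2-TZVP//B3LYP-D3(BJ)/def2-SVP in the gas phase. Set against B3LYP-D3(BJ)/def2-SVP, ωB97M-V/def2-TZVP//B3LYP-D3(BJ)/def2-SVP raises the barrier, counted from the separated molecules, by 6.3 kcal/mol, both in electronic energy in the gas phase.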